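`O=[S:6]1(=O)[CH2:9][C:5](c2ccccc2Cl)=[C:2](C(F)(F)F)[CH2:4]1>>O=[S:6]=O.FC(F)(F)[C:2]([C:5](c1ccccc1Cl)=[CH2:9])=[CH2:4]`

`O=[S:6]1(=O)[CH2:9][C:5](OC(F)(F)F)=[C:2](C(F)(F)F)[CH2:4]1>>O=[S:6]=O.FC(F)(F)O[C:5](=[CH2:9])[C:2](C(F)(F)F)=[CH2:4]`

One class holds both reactions shown: taken from left to right as drawn, either one is a cheletropic loss of sulfur dioxide from a 3-sulfolene to a diene.

The single change between the two structures is the group on C5: the 2-chlorophenyl member carries a 2-chlorophenyl group there, joined to C5 through a ring carbon, with the chlorine on the neighbouring ring carbon, and the trifluoromethoxy member carries a trifluoromethoxy group, joined to C5 through its oxygen. The left-hand side of each reaction is one molecule, a five-membered ring of S6, C9, C5, C2 and C4, with two oxygen atoms on S6 and with C9 and C4 as methylene carbons. The right-hand side is two molecules: sulfur dioxide, which holds S6 and its two oxygen atoms, and an open-chain diene with the carbon chain C9, C5, C2, C4. In both reactions C9-S6 and C4-S6 break, and the ring is gone. C9-C5 rises to a double bond, C2-C4 rises to a double bond, and C5-C2 drops to a single bond. The changed group sits on C5 on each side, on an atom whose bonds change. In the ring, C5 holds no bond to S6, and C9 stands between them. In the diene, C5 is an inner carbon of the chain, between C9 and C2.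

Neither the kind of energy nor the level changes: each number is an electronic reaction energy at B3LYP-D3(BJ)/def2-SVP; the same structures, those optimised in the gas phase, are used in both media; a difference of 1.0 kcal/mol or less is too close to call; above that, the lower reaction energy is the more negative or less positive one; a reaction energy is, for both members, the difference between the separate, relaxed molecules of the two sides, left-hand side subtracted from right-hand side. Taken in the gas phase, the reaction energy is 8.4 kcal/mol in the 2-chlorophenyl member's case and 3.1 kcal/mol in the trifluoromethoxy member's: a difference of 5.3 kcal/mol, and the trifluoromethoxy member lies lower. In a conductor-like polarizable continuum model of toluene the reaction energy of the 2-chlorophenyl member is 10.1 kcal/mol and that of the trifluoromethoxy member 5.1 kcal/mol; the two differ by 5.0 kcal/mol, with the trifluoromethoxy member the lower. Run the trifluoromethoxy member's reaction forwards and the 2-chlorophenyl member's backwards, on paper: the energy of that exchange is the trifluoromethoxy member's reaction energy less the 2-chlorophenyl member's. Putting the conductor-like model of toluene in place of the gas phase shifts the 2-chlorophenyl member's reaction energy by +1.7 kcal/mol and the trifluoromethoxy member's by +2.0 kcal/mol; with its sign, the difference is -5.3 kcal/mol before and -5.0 kcal/mol after the change, 0.3 kcal/mol apart. From 285 reactions of this class 365 pairs were formed and counted: a pair's difference changes by a median of 0.2 kcal/mol, against 1.7 kcal/mol for a reaction energy alone, both as sizes; in eight pairs out of ten the change is 0.5 kcal/mol or less; for the 269 pairs that can be ranked in the gas phase, the ranking in the conductor-like model of toluene is the same in 262, reversed in none and too close to call in 7; this pair is part of that count. On a further pair from this class, the difference in the gas phase serves as the estimate in the conductor-like model of toluene, to within 0.5 kcal/mol eight times out of ten; of the 269 ranked pairs the ranking survives in 262; the 0.2 kcal/mol of a difference compares with 1.7 kcal/mol for a reaction energy on its own: at least double; the counts compare one setting with the other and give no verdict on the continuum model. Carried over unchanged, this pair's difference would be off by 0.3 kcal/mol, within the 0.5 kcal/mol allowed; the trifluoromethoxy member stays the lower member, in the gas phase and in the conductor-like model of toluene.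

How often such an estimate holds was counted on some computed cases of the class; for further cases it may hold less often.

On the same geometries the more reliable ωB97M-V/def2-TZVP gives gas-phase reaction energies of +17.0 kcal/mol for the 2-chlorophenyl member and +12.8 kcal/mol for the trifluoromethoxy member.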